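`C[C:9](CO)=[CH2:7].Fc1cc(F)cc([C:8](=[O:4])[O:5][OH:2])c1`

Let me read the structures. C9 carries a methyl group and a hydroxymethyl group, and a double bond joins it to C7. C7 is a methylene end with only hydrogens on it. In the other molecule, O2 holds H2 and is bonded to O5. O5 is bonded to C8. C8 is a carbonyl carbon with O4 as its oxygen, and it also bears an aryl ring with two fluorine atoms.

I write the whole step down: `C[C:9](CO)=[CH2:7].Fc1cc(F)cc([C:8](=[O:4])[O:5][OH:2])c1>>C[C@:9]1(CO)[CH2:7][O:2]1.Fc1cc(F)cc([C:8]([OH:4])=[O:5])c1`.

As drawn, from left to right, this step is an epoxidation of an alkene by a peracid (the Prilezhaev reaction).

Now I list what must change. C7-O2 forms and C9-O2 forms, so O2 closes a ring with C7 and C9. O2-O5 breaks. O2-H2 breaks, and H2-O4 forms.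

Next I set out what a forecaster made of these structures alone. The forecaster pictured one stage with a single transition state. It expected the proton shift to be part of the same motion. The forecaster reasoned that the two fluorine atoms should make the peracid more electrophilic and lower the barrier. The forecaster argued that the stabilised complex would add a little to a barrier counted from it. The forecaster weighed these effects into one expected barrier. The forecaster reasoned that the peroxy bond would change first, while the forming carbon-oxygen bonds would still be long. The forecaster expected an early transition state because the reaction should be strongly exothermic.

I commit to that list of bonds and walk the path. What follows is electronic energy at B3LYP-D3(BJ)/def2-SVP in the gas phase, with each barrier counted from the complex of the two partners, wherever nothing else is named. Bond orders are Wiberg bond orders in the IAO basis.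

I look at O2 and its neighbours C7, C9, O5 and H2, and at O4 beside H2. Once 3% of the stretch of the path in which the bonds change lies behind, the electronic energy at B3LYP-D3(BJ)/def2-SVP in the gas phase has come to 9.4 kcal/mol above the complex of the two partners; C7-O2 measures 2.39 Å (bond order 0.07), C9-O2 measures 2.53 Å (0.05), H2-O4 measures 1.74 Å (0.10), O2-H2 measures 0.99 Å (0.74), O2-O5 measures 1.52 Å (0.88).

Where does the transition state lie? The transition state comes at 34% of the stretch of the path in which the bonds change. The blind forecast that the transition state would be early holds: judged by how far the bond changes have come at the transition state, 25% on average (under 40% early, over 60% late), the transition state is early; the per cent of the stretch says where it lies on the way, which is another measure.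

How high is the barrier? The calculation gives a 24.6 kcal/mol barrier in electronic energy above the complex of the two partners at ωB97M-V/def2-TZVP//B3LYP-D3(BJ)/def2-SVP in the gas phase. The path's own energies carry a 16.0 kcal/mol barrier in electronic energy above the complex of the two partners at B3LYP-D3(BJ)/def2-SVP in the gas phase. The blind forecast of 14.0 kcal/mol for the barrier in electronic energy above the complex of the two partners at B3LYP-D3(BJ)/def2-SVP in the gas phase came out 2.0 kcal/mol too low, which counts as a hit.

Do the bonds change together or one after the other? The blind forecast that O2-O5 would change before C9-O2 along the path holds: along the path C9-O2 lags behind O2-O5. I pin that down with the timing of each of the two bonds. O2-O5 has made half of its change by 38% of the stretch of the path in which the bonds change. C9-O2 has made half of its change by 68% of that stretch.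

What about the two bonds at H2? Along the path H2-O4 and O2-H2 change together. Along the path O2-O5 changes before O2-H2.

As for the shape of the profile, the blind forecast that the path would run in one stage holds: the path has a single stage.

I return to the same atoms, O2 and H2 above all. Once 100% of the stretch of the path in which the bonds change lies behind, the electronic energy at B3LYP-D3(BJ)/def2-SVP in the gas phase has come to 28.7 kcal/mol below the complex of the two partners; C7-O2 measures 1.45 Å (bond order 0.92), C9-O2 measures 1.75 Å (0.73), H2-O4 measures 1.02 Å (0.68), O2-H2 measures 1.57 Å (0.18), O2-O5 measures 2.34 Å (0.02).

The path goes on beyond the point at 100% of that stretch: the energy there is still 33.4 kcal/mol above the minimum at the product end of the path. The calculation ends on a reaction energy of -62.1 kcal/mol in electronic energy between the minima at the two ends of the path at B3LYP-D3(BJ)/def2-SVP in the gas phase.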